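Four paths, one start. All four begin from the same two molecules, the five-membered ring `C[C:8]1=[CH:7]C[CH:2]=[CH:1]1` and the fluorinated aldehyde `O=C[C:5](F)=[CH2:4]`. I read the ring now. C8 carries the methyl group and is double-bonded to C7. C1 and C2 hold the other double bond. A methylene carbon links C7 to C2. In the partner, C5 carries the fluorine and the formyl group, and C4 is the methylene end of its double bond.

What is common? Every path joins C7 and C2 of the ring to the two ends of that double bond. At every transition state the reacting atoms form a ring of six atoms. Every path also has C8-C1 rise to a double bond. C7-C8 drops to a single bond, C1-C2 drops to a single bond, C5-C4 drops to a single bond.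

Now the fork. The ends can pair in two ways. In the meta pairing, C7-C5 forms and C2-C4 forms: `C[C:8]1=[CH:7]C[CH:2]=[CH:1]1.O=C[C:5](F)=[CH2:4]>>C[C:8]1=[CH:1][C@@H:2]2C[C@H:7]1[C@@:5](F)(C=O)[CH2:4]2`. In the para pairing, C7-C4 forms and C2-C5 forms: `C[C:8]1=[CH:7]C[CH:2]=[CH:1]1.O=C[C:5](F)=[CH2:4]>>C[C:8]1=[CH:1][C@H:2]2C[C@@H:7]1[CH2:4][C@@:5]2(F)C=O`. Each pairing comes under two names, exo and endo. That makes four products: exo meta `CC1=C[C@@H]2C[C@H]1[C@@](F)(C=O)C2`, endo para `CC1=C[C@H]2C[C@@H]1C[C@@]2(F)C=O`, exo para `CC1=C[C@@H]2C[C@H]1C[C@@]2(F)C=O` and endo meta `CC1=C[C@@H]2C[C@H]1[C@](F)(C=O)C2`.

One convention I fix now: by bond order is meant the Wiberg bond order in the IAO basis, at B3LYP-D3(BJ)/def2-SVP. Two questions stay open. How high is each barrier? Which new bond has come further at each transition state?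

I take the paths in turn, exo meta to start. The optimised saddle point has lengths of 2.56 Å for C7-C5 and 2.02 Å for C2-C4 at the transition state of the exo meta path. C7-C5 stands at 21% of its change in bond order, and C2-C4 stands at 50% of its change in bond order. Energies enter here. What follows is electronic energy at ωB97M-V/def2-TZVP on geometries from B3LYP-D3(BJ)/def2-SVP in the gas phase wherever nothing else is named, with each barrier counted from the separated molecules. In the calculation this path has an 11.6 kcal/mol barrier in electronic energy above the separated molecules at ωB97M-V/def2-TZVP//B3LYP-D3(BJ)/def2-SVP in the gas phase on the exo meta path.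

Endo para comes next, with the other pairing. Its saddle point has lengths of 1.99 Å for C7-C4 and 2.72 Å for C2-C5 at the transition state of the endo para path. C7-C4 stands at 50% of its change in bond order, and C2-C5 stands at 16% of its change in bond order. I write down an 11.7 kcal/mol barrier in electronic energy above the separated molecules at ωB97M-V/def2-TZVP//B3LYP-D3(BJ)/def2-SVP in the gas phase on the endo para path.

Then exo para, same pairing, other name. Here the structure has lengths of 2.01 Å for C7-C4 and 2.63 Å for C2-C5 at the transition state of the exo para path. C7-C4 stands at 49% of its change in bond order, and C2-C5 stands at 18% of its change in bond order. This one comes to an 11.1 kcal/mol barrier in electronic energy above the separated molecules at ωB97M-V/def2-TZVP//B3LYP-D3(BJ)/def2-SVP in the gas phase on the exo para path.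

Endo meta remains. The saddle point has lengths of 2.64 Å for C7-C5 and 1.98 Å for C2-C4 at the transition state of the endo meta path. C7-C5 stands at 18% of its change in bond order, and C2-C4 stands at 52% of its change in bond order. The computed value is a 12.4 kcal/mol barrier in electronic energy above the separated molecules at ωB97M-V/def2-TZVP//B3LYP-D3(BJ)/def2-SVP in the gas phase on the endo meta path.

Now I set the barriers side by side. The barrier in electronic energy above the separated molecules at ωB97M-V/def2-TZVP//B3LYP-D3(BJ)/def2-SVP in the gas phase of the exo meta path and that of the exo para path lie 0.5 kcal/mol apart, which counts as about the same. I commit to this: the exo para path and the exo meta path lie too close to name a winner. Endo para goes against exo para next: the barrier in electronic energy above the separated molecules at ωB97M-V/def2-TZVP//B3LYP-D3(BJ)/def2-SVP in the gas phase of the endo para path and that of the exo para path lie 0.6 kcal/mol apart, which counts as about the same. Then endo meta against exo para: from the endo meta path to the exo para path the barrier in electronic energy above the separated molecules at ωB97M-V/def2-TZVP//B3LYP-D3(BJ)/def2-SVP in the gas phase goes down by 1.3 kcal/mol, from 12.4 kcal/mol to 11.1 kcal/mol. Across all four I note a range of 1.3 kcal/mol between the lowest and the highest value of the barrier in electronic energy above the separated molecules at ωB97M-V/def2-TZVP//B3LYP-D3(BJ)/def2-SVP in the gas phase in the series.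

What sets the saddle points apart? I go pairing by pairing, and the meta pairing comes up now: at the transition state of the exo meta path, C2-C4 is further along than C7-C5, and at the transition state of the endo meta path, C7-C5 is less advanced than C2-C4. The para pairing is next: C7-C4 is further along than C2-C5 at the transition state of the exo para path, and C7-C4 is further along than C2-C5 at the transition state of the endo para path.

Where do these saddle points stand along the way? The transition state is early in all four paths.

The four products remain. In rising order of the reaction energy in electronic energy between the separate, relaxed molecules of the two sides at ωB97M-V/def2-TZVP//B3LYP-D3(BJ)/def2-SVP in the gas phase: the exo meta path, -33.8 kcal/mol, and the exo para path, -33.6 kcal/mol, and the endo para path, -33.5 kcal/mol, and the endo meta path, -33.2 kcal/mol, about the same.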